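Two bonds have to be made in `C/[N+:1]([CH2-:4])=[CH:6]/[C:3](C)=O.CC[C:9]#[CH:7]>>CC[C:9]1=[CH:7][C@@H:6]([C:3](C)=O)[N:1](C)[CH2:4]1`: C6-C7 and C4-C9. The step drawn here, read from left to right, is a 1,3-dipolar cycloaddition of an azomethine ylide to an alkyne. The ylide `[CH2-:4]/[N+:1](C)=[CH:6]\[C:3](C)=O` carries a formal positive charge on N1 and a formal negative charge on the methylene end C4. N1 also bears a methyl group and is joined by a double bond to C6, which bears one hydrogen and an acetyl group whose carbonyl carbon is C3. The alkyne `[CH:7]#[C:9]CC` is terminal: C7 bears one hydrogen and C9 bears an ethyl group. Each carbon end of the ylide takes one carbon of the alkyne, and C7-C9 drops to a double bond. The product `CC[C:9]1=[CH:7][C@@H:6]([C:3](C)=O)[N:1](C)[CH2:4]1` holds a new five-membered ring of N1, C4, C9, C7 and C6, with no formal charge on any atom. In that ring N1 is a neutral amine nitrogen with three single bonds, and C6 is a stereocentre bearing a hydrogen, the acetyl group, N1 and C7. Barriers from the separated molecules, in electronic energy, in the gas phase, on geometries optimised at B3LYP-D3(BJ)/def2-SVP. 4.4 kcal/mol at B3LYP-D3(BJ)/def2-SVP, 7.5 kcal/mol at ωB97M-V/def2-TZVP: this step's barrier moves by +3.1 kcal/mol between the two. Computed alike, 209 steps of its class show a median move of +2.8 kcal/mol; eight of ten of those steps lie between +1.9 kcal/mol and +3.7 kcal/mol: this step lies inside that span. On a next step computed alike the B3LYP-D3(BJ)/def2-SVP barrier and the class's median together estimate the barrier that ωB97M-V/def2-TZVP would give, allowance 0.9 kcal/mol: no fewer than eight of ten counted steps lay within the allowance. With nothing added this step's barriers at B3LYP-D3(BJ)/def2-SVP and at ωB97M-V/def2-TZVP lie 3.1 kcal/mol apart; once the median is added the distance is 0.3 kcal/mol (the sum: 7.2 kcal/mol): within the allowance. The 209 steps counted include this step.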